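How high is the barrier of the step `O=[C:5]1[C@@H:4]2C[C@@H](c3ccsc3)[C@@H:3]([CH:7]=[CH:6]2)[O:2]1>>O=[C:5]=[O:2].c1cc([C@@H]2C[CH:4]=[CH:6][CH:7]=[CH:3]2)cs1` at each of five levels of theory, and how far do the numbers differ from level to level?

Two bonds have to break, C4-C5 and C3-O2, and the drawing shows no new bond between atoms that were apart. C5 departs with O2 and the carbonyl oxygen as carbon dioxide, and O2-C5 rises to a double bond. In the remaining six-membered carbon ring, C4-C6 and C7-C3 each rise to a double bond, and C6-C7 drops to a single bond. The thiophene ring is a bystander in the drawing: none of its bonds is made or broken. As drawn, from left to right, this step is a retro-Diels-Alder loss of carbon dioxide from the bicyclic adduct of a 2-pyrone and an alkene.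

The saddle point of this step and the minima on both sides were optimised at B3LYP-D3(BJ)/def2-SVP in the gas phase, and every other level is a single point on those geometries. Two questions are open. What barrier does each level give for breaking C4-C5 and C3-O2? And what reaction energy does each level give for the two sides? Barriers are counted from the reactant at its lowest located minimum; unless something else is named they are given in electronic energy, in the gas phase, at B3LYP-D3(BJ)/def2-SVP. In the calculation, level by level, the barrier in electronic energy above the reactant at its lowest located minimum in the gas phase, always with the saddle point and the minima on both sides as optimised at B3LYP-D3(BJ)/def2-SVP, comes to 31.6 kcal/mol at B3LYP-D3(BJ)/def2-SVP, 30.9 kcal/mol at B3LYP-D3(BJ)/6-31G(d), 29.0 kcal/mol at B3LYP-D3(BJ)/def2-TZVP, 39.2 kcal/mol at M06-2X/def2-TZVP and 35.2 kcal/mol at PBE0-D3(BJ)/def2-TZVP.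

Now the reaction energies, with the bicyclic reactant on one side and carbon dioxide `O=C=O` and the diene `C1=CC[C@@H](c2ccsc2)C=C1` on the other. The level of the geometries puts the step at a -2.8 kcal/mol reaction energy in electronic energy between the separate, relaxed molecules of the two sides at B3LYP-D3(BJ)/def2-SVP in the gas phase. Among the single points, the calculation has a -0.9 kcal/mol reaction energy in electronic energy between the separate, relaxed molecules of the two sides at B3LYP-D3(BJ)/6-31G(d)//B3LYP-D3(BJ)/def2-SVP in the gas phase. Next comes a -8.8 kcal/mol reaction energy in electronic energy between the separate, relaxed molecules of the two sides at B3LYP-D3(BJ)/def2-TZVP//B3LYP-D3(BJ)/def2-SVP in the gas phase. The fourth entry is a -2.7 kcal/mol reaction energy in electronic energy between the separate, relaxed molecules of the two sides at M06-2X/def2-TZVP//B3LYP-D3(BJ)/def2-SVP in the gas phase. The series closes with a 0.1 kcal/mol reaction energy in electronic energy between the separate, relaxed molecules of the two sides at PBE0-D3(BJ)/def2-TZVP//B3LYP-D3(BJ)/def2-SVP in the gas phase.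

How far does each single point stand from the level of the geometries? The barrier returns here, with the levels in the same order. Set against B3LYP-D3(BJ)/def2-SVP, B3LYP-D3(BJ)/6-31G(d)//B3LYP-D3(BJ)/def2-SVP moves the barrier, counted from the reactant at its lowest located minimum, by 0.7 kcal/mol, which counts as about the same, both in electronic energy in the gas phase. Next, set against B3LYP-D3(BJ)/def2-SVP, B3LYP-D3(BJ)/def2-TZVP//B3LYP-D3(BJ)/def2-SVP lowers the barrier, counted from the reactant at its lowest located minimum, by 2.6 kcal/mol, both in electronic energy in the gas phase. Then, set against B3LYP-D3(BJ)/def2-SVP, M06-2X/def2-TZVP//B3LYP-D3(BJ)/def2-SVP raises the barrier, counted from the reactant at its lowest located minimum, by 7.6 kcal/mol, both in electronic energy in the gas phase. Last, set against B3LYP-D3(BJ)/def2-SVP, PBE0-D3(BJ)/def2-TZVP//B3LYP-D3(BJ)/def2-SVP raises the barrier, counted from the reactant at its lowest located minimum, by 3.6 kcal/mol, both in electronic energy in the gas phase.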